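The bonds to be made and broken carry their atom labels in the reaction as drawn, `C[C:2](N)([C:6](=O)O)[CH2:1][O:3]N>>C[C:2](N)([O:3]N)[CH2:1][C:6](=O)O`. The class of this step gathers steps that start from one molecule, drawn from two public data sets and recomputed alike, in each of which, as here, a carbon-carbon bond forms, a carbon-oxygen bond forms, a carbon-carbon bond breaks and a carbon-oxygen bond breaks. The class takes in which changing bonds share an atom and leaves out all else in a structure; in size the members go up to 10 non-hydrogen atoms. C1-C6 and C2-O3 are the two bonds that form; C2-C6 and C1-O3 are the two that break. The reactant is an open-chain amino acid. C2 is a quaternary carbon: it bears a methyl group, an amino group, the methylene carbon C1 and the carboxylic acid group through C6. C6 is the carbon of that acid group, with its carbonyl oxygen and its hydroxyl group. C1 bears two hydrogens and O3, and O3 in turn bears an amino group, which gives an aminooxy group on the methylene carbon. At the saddle point these reacting atoms form a ring of four atoms. Neither drawn molecule holds a ring. In the product, the new bond C1-C6 puts the carboxylic acid group on the methylene carbon, and the new bond C2-O3 puts the aminooxy group on the quaternary carbon, which now bears an amino group and an aminooxy group. Electronic energies in the gas phase, barriers from the minimum at the reactant end of the path; both levels on geometries from B3LYP-D3(BJ)/def2-SVP. 82.0 kcal/mol at M06-2X/def2-TZVP, 80.5 kcal/mol at ωB97M-V/def2-TZVP: this step's barrier moves by -1.5 kcal/mol between the two. For that change the class's median is -1.0 kcal/mol over 95 steps computed alike; eight of ten lie between -2.8 kcal/mol and -0.1 kcal/mol; this step lies inside that span. The class moves by -1.0 kcal/mol in the median, by less than its allowance; on a single step the median may help or not; what carries over to a next step computed alike is the barrier at M06-2X/def2-TZVP plus the class's median, with an allowance of 1.8 kcal/mol, as an estimate of the barrier at ωB97M-V/def2-TZVP: in the class itself that held for eight of ten or more of the steps. If nothing is added, this step's barrier at M06-2X/def2-TZVP is 1.5 kcal/mol off the one at ωB97M-V/def2-TZVP; the class's median added gives a sum of 81.0 kcal/mol, 0.5 kcal/mol away: within the allowance. This step is itself among the 95 steps counted.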